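Bonds to sort out in `C[O:4][CH2:5][C:1]1(C)C[CH2:3]1>>C[O:4][C:1]1(C)C[CH2:3][CH2:5]1`: C5-C3, O4-C1, C1-C3 and O4-C5. The class of this step gathers steps that start from one molecule, drawn from two public data sets and recomputed at one level, in each of which, as here, a carbon-carbon bond forms, a carbon-oxygen bond forms, a carbon-carbon bond breaks and a carbon-oxygen bond breaks. The class takes in which changing bonds share an atom and leaves out all else in a structure; in size the members go up to 10 non-hydrogen atoms.

The reactant is a cyclopropane with an ether side chain. Its three-membered ring is made of C1, C3 and one unlabelled methylene carbon. C1 is the quaternary ring carbon: it bears a methyl group and the side chain, which runs through the methylene carbon C5 to the oxygen O4, and O4 carries a methyl group of its own. C3 is a ring methylene with two hydrogens, bonded to C1 and to the unlabelled ring carbon. C5 also has two hydrogens, and its other neighbours are C1 and O4.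

C1-C3 breaks, which opens the three-membered ring. O4-C5 breaks, which takes the oxygen off the methylene carbon. C5-C3 forms between two methylene carbons, and O4-C1 forms at the quaternary carbon. The product is a cyclobutane, with the new C5-C3 bond closing a four-membered ring, and C1 now bears a methoxy group beside its methyl group. At the saddle point, C1, C3, C5 and O4 form a ring of four atoms.

The two barriers are taken from the minimum at the reactant end of the path; one level serves throughout, B3LYP-D3(BJ)/def2-SVP in the gas phase, for geometries and harmonic frequencies too; in this class one molecule passes through the saddle point. Zero-point energy is what a molecule's vibrations keep at absolute zero; a barrier takes in its change from starting point to saddle point. A correction of -4.4 kcal/mol leads from this step's barrier of 89.0 kcal/mol in electronic energy to 84.6 kcal/mol with zero-point energy. Among 92 steps of this class the correction runs from -5.2 kcal/mol to -3.1 kcal/mol in four cases of five, with -4.3 kcal/mol as its median; the step told here lies inside that range. The rule to carry over: electronic barrier less 4.3 kcal/mol gives the barrier with zero-point energy, within 1.2 kcal/mol for at least four in five counted steps. Checked on this step itself: 84.7 kcal/mol from the rule, 84.6 kcal/mol from the calculation, a distance of 0.1 kcal/mol, inside the margin.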